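`CN(C)C(=O)[C:9]#[N+:1][S-:3].CC(C)(C)[C:5]#[CH:4]`

Two bonds to make, C9-C4 and S3-C5, in `CN(C)C(=O)[C:9]#[N+:1][S-:3].CC(C)(C)[C:5]#[CH:4]>>CN(C)C(=O)[c:9]1[n:1][s:3][c:5](C(C)(C)C)[cH:4]1`. As drawn, from left to right, this step is a 1,3-dipolar cycloaddition of a nitrile sulfide to an alkyne. On the left stand two molecules. The dipole is `CN(C)C(=O)[C:9]#[N+:1][S-:3]`: a chain of C9, N1 and S3, with C9 triple-bonded to N1, a formal plus charge on N1 and a formal minus charge on S3, the terminal atom, which carries nothing else. C9 bears the carbonyl carbon of a dimethylamide group. The partner is `[CH:4]#[C:5]C(C)(C)C`, a terminal alkyne: C4 carries a hydrogen, C5 carries a tert-butyl group, and C4-C5 is the triple bond. On the right stands one molecule, `CN(C)C(=O)[c:9]1[cH:4][c:5](C(C)(C)C)[s:3][n:1]1`, an isothiazole with no formal charges, its five-membered ring made up of C9, N1, S3, C5 and C4. As for bonds to break, no atom leaves its partner outright. What changes is multiplicity: C9-N1 and C4-C5, each triple on the left, are ring bonds on the right, neither of them triple. Both levels are run on one set of geometries, from B3LYP-D3(BJ)/def2-SVP; a reaction energy is the difference between the separate, relaxed molecules of the two sides; all energies are electronic energies in the gas phase. At B3LYP-D3(BJ)/def2-SVP this step's reaction energy is -83.3 kcal/mol; at B3LYP-D3(BJ)/def2-TZVP it is -78.8 kcal/mol; that is a shift of +4.5 kcal/mol. In this class, with 396 steps counted, the shift has a median of +3.0 kcal/mol, eight of ten from +1.8 kcal/mol to +4.3 kcal/mol; this step, one of those counted, lies over that span. On a further step of the class, the estimate of the reaction energy at B3LYP-D3(BJ)/def2-TZVP is the value at B3LYP-D3(BJ)/def2-SVP plus 3.0 kcal/mol, with a margin of 1.3 kcal/mol, as far as that span reaches from the median; such a margin covers the move from one level to the other and says nothing of the error left at the second. For this step the rule yields -83.3 kcal/mol plus 3.0 kcal/mol, that is -80.3 kcal/mol; at B3LYP-D3(BJ)/def2-TZVP the calculation gives -78.8 kcal/mol; 1.5 kcal/mol apart, outside the margin.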